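Start with what the drawing of the reactant can vouch for: `C[CH2:4][C@H:9](C(F)(F)F)[O:6][CH:5]=[O:1]`. C9 is a stereocentre and carries a trifluoromethyl group, one hydrogen, the oxygen O6 and C4. C4 is a methylene carbon with a methyl group, H4 and one further hydrogen. O6 is joined to C5, and C5 has a double bond to O1.

What has to be known next is which bonds are at stake. The reaction as drawn is `C[CH2:4][C@H:9](C(F)(F)F)[O:6][CH:5]=[O:1]>>C/[CH:4]=[CH:9]/C(F)(F)F.[O:6]=[CH:5][OH:1]`. H4-O1 forms, H4-C4 breaks and C9-O6 breaks. C4-C9 rises to a double bond, O6-C5 rises to a double bond, and C5-O1 drops to a single bond. Counting along the chain from H4 through C4, C9, O6 and C5 to O1 gives the ring of the transition state, which has six atoms. One fragment is formic acid, `O=CO`; the other is an alkene.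

So where is the fork? The list of changing bonds is the same on both paths, and they go by the names of their alkenes. The E-alkene path gives `C/C=C/C(F)(F)F`, and the Z-alkene path gives `C/C=C\C(F)(F)F`. The methyl group and the trifluoromethyl group stand on opposite sides of the double bond in the E-alkene and on the same side in the Z-alkene.

Can a difference drawn in the products say anything about the two barriers? The forecaster reasoned that the compact ring would push the two groups toward each other on the Z-alkene path. It pictured each group beside a hydrogen on the E-alkene path. The forecaster thought that the trifluoromethyl group would act on C9 equally in both paths. It expected no electronic effect to oppose the push between the groups. The forecaster expected that the E-alkene path would have the lower barrier. It expected a gap of the size that one cis contact between these groups would bring in a tight cyclic transition state.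

Energies are given in electronic energy at ωB97M-V/def2-TZVP//B3LYP-D3(BJ)/def2-SVP in the gas phase, unless something else is named, and a barrier is counted from the reactant at its lowest located minimum. Turning to the two barriers: the blind forecast that the E-alkene path would have the lower barrier holds: the barrier in electronic energy above the reactant at its lowest located minimum at ωB97M-V/def2-TZVP//B3LYP-D3(BJ)/def2-SVP in the gas phase on the Z-alkene path, 57.7 kcal/mol, is higher than that on the E-alkene path, 56.2 kcal/mol. The blind forecast of 2.0 kcal/mol for the gap by which the E-alkene path would lie below the other, both barriers taken in electronic energy above the reactant at its lowest located minimum at ωB97M-V/def2-TZVP//B3LYP-D3(BJ)/def2-SVP in the gas phase, came out 0.5 kcal/mol too large, which counts as a hit.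

How wide is the gap between the two saddle points? The barrier in electronic energy above the reactant at its lowest located minimum at ωB97M-V/def2-TZVP//B3LYP-D3(BJ)/def2-SVP in the gas phase of the Z-alkene path lies 1.5 kcal/mol above that of the E-alkene path. The E-alkene path is favoured over the Z-alkene path, of the paths computed.

A gap alone leaves open what differs between the two structures, and any comparison of them needs its terms fixed: charges are IAO charges and bond orders are Wiberg bond orders in the IAO basis, at B3LYP-D3(BJ)/def2-SVP. Where on the path does each saddle point stand? The transition state is central in both paths. Do the bonds of the ring and the charges on its atoms tell the two paths apart? The two paths are about the same in the mean share of their change in bond order that the three forming and breaking bonds have made, the charge on H4, the charge on C4, the charge on C9, the charge on O6, the charge on O1 and the synchronicity, all at the transition state.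

The two paths end in different alkenes, which leaves the far side of each path to examine. How do the two product sides stand against the reactant? The reaction energy in electronic energy between the separate, relaxed molecules of the two sides at ωB97M-V/def2-TZVP//B3LYP-D3(BJ)/def2-SVP in the gas phase on the E-alkene path, 16.0 kcal/mol, is lower than that on the Z-alkene path, 18.1 kcal/mol.

One check remains, at the level that supplied the geometries. The barrier in electronic energy above the reactant at its lowest located minimum at B3LYP-D3(BJ)/def2-SVP in the gas phase on the E-alkene path, 51.8 kcal/mol, and that on the Z-alkene path, 52.4 kcal/mol, are about the same.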